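How does the barrier of the step `C=[C:8]=[CH:5]C/[C:3](C)=[CH:4]/O>>C=[C:8]1[CH:5]2C[C:3]2(C)[CH:4]1O` differ between two calculations, and where does this step lie among its like? This step is classed by the bonds that change in it: two carbon-carbon bonds form and two carbon-carbon double bonds become single bonds; the other members are steps that start from one molecule, taken from a public data set and computed anew, that share this pattern. For the class it counts which bonds change and which of them share an atom, nothing else in the molecule; no member has more than 9 non-hydrogen atoms.

C3 carries a methyl group and a methylene linker, and it is double-bonded to C4, which carries one hydrogen and a hydroxyl group; this end of the open chain is an enol. The linker leads to C5, which carries one hydrogen and is double-bonded to C8, the central carbon of an allene whose other double bond runs to a terminal methylene group. In the step, C3-C5 forms and C4-C8 forms, while C3-C4 drops to a single bond and C5-C8 drops to a single bond. At the saddle point the reacting atoms C3, C4, C8 and C5 form a ring of four atoms. The product has two new rings that share the C3-C5 bond: a three-membered ring of C3, C5 and the linker carbon, and a four-membered ring of C3, C4, C8 and C5. In it C3 bears the methyl group, C4 the hydroxyl group and one hydrogen, C5 one hydrogen, and C8 the exocyclic methylene group.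

Both barriers are electronic energies in the gas phase, counted from the minimum at the reactant end of the path, on geometries from B3LYP-D3(BJ)/def2-SVP. The barrier of this step: 41.6 kcal/mol at M06-2X/def2-TZVP; 41.1 kcal/mol at ωB97M-V/def2-TZVP; the move, -0.5 kcal/mol. Among the 53 steps of its class computed alike the median move is -0.8 kcal/mol; between -2.1 kcal/mol and +1.3 kcal/mol lie eight of ten: this step lies inside that span. Here the allowance outweighs the class's median move, -0.8 kcal/mol; for a next step computed alike expect the barrier at ωB97M-V/def2-TZVP within 2.1 kcal/mol of its barrier at M06-2X/def2-TZVP plus the class's median: it held in eight of ten or more of these steps. If nothing is added, this step's barrier at M06-2X/def2-TZVP is 0.5 kcal/mol off the one at ωB97M-V/def2-TZVP; with the median added the sum reads 40.8 kcal/mol and misses by 0.3 kcal/mol: within the allowance. This step belongs to the 53 steps counted.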